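At the reactant end of the path, before any bond has started to change, the molecule is `O=[C:9]([N:1]=[N+:2]=[N-:7])[C:5]1(c2ccc(Cl)cc2)CC1`. What is bonded to what? C9 is a carbonyl carbon: it carries a doubly bonded oxygen, the azide chain through N1, and C5. The chain runs from N1 through N2 to N7 with double bonds as drawn, and it bears a formal positive charge on N2 and a formal negative charge on N7.

What sits on C5? C5 is a member of a three-membered carbon ring, whose other two members are methylene groups. It also bears a phenyl ring with a chlorine atom in the para position, and it is bonded to C9. That gives C5 four carbon neighbours. None of the five labelled atoms carries a hydrogen.

Where does this molecule go? The step as drawn is `O=[C:9]([N:1]=[N+:2]=[N-:7])[C:5]1(c2ccc(Cl)cc2)CC1>>[N:7]#[N:2].O=[C:9]=[N:1][C:5]1(c2ccc(Cl)cc2)CC1`. The step drawn here, read from left to right, is a Curtius rearrangement.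

Which bonds break and which form? Two bonds break: C5-C9, a single bond, and N1-N2, drawn double. One new bond forms, C5-N1. The carbon C5 is bonded to C9 at the reactant end and to N1 at the product end, and all of this happens in the same step.

What becomes of the bonds that stay? C9-N1 rises to a double bond. N2-N7 is drawn double in the azide chain and triple in the departing molecule.

What stands at the product end? N2 and N7 have left as dinitrogen, `N#N`. The rest is the isocyanate `O=[C:9]=[N:1][C:5]1(c2ccc(Cl)cc2)CC1`. In it C9 has two neighbours, the oxygen and N1, with a double bond to each. N1 links C9 to C5. C5 still bears the three-membered ring and the chlorophenyl group, now with nitrogen as its fourth neighbour. Both products are drawn with no formal charge.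

How far have these bonds come where the path crosses its saddle point, and what are the energies of the step?

How far a bond has come means the share that it has made of its change in Wiberg bond order between the path's two ends; energies are electronic, at B3LYP-D3(BJ)/def2-SVP, in the gas phase, counted from the minimum at the reactant end of the path. This step's barrier is 37.0 kcal/mol and its reaction energy -44.7 kcal/mol. The saddle point in numbers: C5-N1 2.17 Å (bond order 0.16), C5-C9 1.58 Å (bond order 0.76) and N1-N2 1.77 Å (bond order 0.51).

There the three forming and breaking bonds have come 34% of their way on the mean; in its class, 165 steps computed alike, the median is 35% and eight of ten lie between 33% and 36%: this step lies at the lower edge of that span. Halved at the median of their reaction energies, -47.7 kcal/mol, these steps show a median of 35% at the saddle points of the more downhill half and of 35% in the other half: in this class the two halves do not part clearly; this step is of the less downhill half. Over 87 classes computed alike the classes' saddle points lie at a median of 27% in the most downhill third of the classes, by their median reaction energies (-107.9 kcal/mol to -31.5 kcal/mol), of 39% in the middle third and of 51% in the third at the uphill end (-9.5 kcal/mol to +39.7 kcal/mol); this step's class, at -47.7 kcal/mol, stands in the first third; for related steps textbooks know this direction, the more downhill the earlier the saddle point, as the Hammond postulate. With the geometries unchanged, a better level, ωB97M-V/def2-TZVP, gives this step a barrier of 29.6 kcal/mol and a reaction energy of -52.5 kcal/mol. At ωB97M-V/def2-TZVP the median reaction energy for this step's class would be about -56 kcal/mol in place of -47.7 kcal/mol.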